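The question is what exchanging the dimethoxymethyl group for a tert-butyl group does to the barrier and the transition state of this elimination. The drawn reactions, `COC(OC)[C:4]1([Se@@:7](C)=[O:1])CC[CH2:6]1>>COC(OC)[C:4]1=[CH:6]CC1.C[Se:7][OH:1]` and `CC(C)(C)[C:4]1([Se@:7](C)=[O:1])CC[CH2:6]1>>C[Se:7][OH:1].CC(C)(C)[C:4]1=[CH:6]CC1`, put selenium Se7 on ring carbon C4, beside the group that varies. Se7 also carries a methyl group and the oxygen O1, and C6, the ring neighbour of C4, carries the hydrogen H6. Each reactant is built on a four-membered carbon ring. As drawn, H6-O1 forms, H6-C6 breaks and C4-Se7 breaks, while C6-C4 rises to a double bond and Se7-O1 drops to a single bond. The one change thus sits directly on C4, an atom that loses a bond, and next to C6.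

The forecaster judged that electronic effects on H6 would be minor and that the surroundings of C4 would decide the matter. It reasoned that the tert-butyl group would press on selenium and the ring methylenes in the reactant. It expected that pressure to ease as C4 flattened toward the transition state. The forecaster thought the reactant would suffer more from this than the transition state. The dimethoxymethyl group should be able to turn its methoxy arms away from selenium. The forecaster argued that its oxygen lone pairs could make a weak contact with selenium in the reactant and that this contact would be lost as selenium departed. The forecaster concluded that the tert-butyl member would have the lower barrier, and it guessed a size for the gap.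

The level is ωB97M-V/def2-TZVP//B3LYP-D3(BJ)/def2-SVP in the gas phase, the energies are given in electronic energy and a barrier is counted from the reactant at its lowest located minimum, unless something else is named. The blind forecast that the tert-butyl member would have the lower barrier holds: the barrier in electronic energy above the reactant at its lowest located minimum at ωB97M-V/def2-TZVP//B3LYP-D3(BJ)/def2-SVP in the gas phase for the dimethoxymethyl member, 29.0 kcal/mol, is higher than that for the tert-butyl member, 24.5 kcal/mol. On the size of the difference, the blind forecast of 2.0 kcal/mol for the gap by which the tert-butyl member would lie below the other, both barriers taken in electronic energy above the reactant at its lowest located minimum at ωB97M-V/def2-TZVP//B3LYP-D3(BJ)/def2-SVP in the gas phase, came out 2.5 kcal/mol too small. The barrier in electronic energy above the reactant at its lowest located minimum at ωB97M-V/def2-TZVP//B3LYP-D3(BJ)/def2-SVP in the gas phase of the tert-butyl member lies 4.5 kcal/mol below that of the dimethoxymethyl member.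

Now the transition states of the two members, bond by bond. The group stands on C4, and the bond breaking there is C4-Se7. C4-Se7 at the transition state of the dimethoxymethyl member, 2.56 Å, is shorter than that bond at the transition state of the tert-butyl member, 2.62 Å. Next comes the hydrogen, on its way from C6 to O1. On the carbon side, H6-C6 at the transition state of the tert-butyl member, 1.30 Å, is shorter than that bond at the transition state of the dimethoxymethyl member, 1.34 Å. On the oxygen side, H6-O1 at the transition state of the dimethoxymethyl member, 1.25 Å, is shorter than that bond at the transition state of the tert-butyl member, 1.30 Å.

The bond orders are of Wiberg's kind, in the IAO basis, at B3LYP-D3(BJ)/def2-SVP. Counted as progress, the share of its change in bond order that H6-O1 has made at the transition state of the dimethoxymethyl member, 53%, is larger than that at the transition state of the tert-butyl member, 45%. For the two breaking bonds, the two members are about the same in the share of its change in bond order that H6-C6 has made and the share of its change in bond order that C4-Se7 has made, all at the transition state. Within each member the hydrogen's two bonds can be set against each other: H6-O1 and H6-C6 are about equally far along at the transition state of the dimethoxymethyl member, and at the transition state of the tert-butyl member, H6-C6 and H6-O1 are about equally far along. As for the place of the saddle point on the path, the transition state is central in both members.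

For the separated products, the reaction energy in electronic energy between the separate, relaxed molecules of the two sides at ωB97M-V/def2-TZVP//B3LYP-D3(BJ)/def2-SVP in the gas phase for the tert-butyl member, 1.7 kcal/mol, is lower than that for the dimethoxymethyl member, 6.2 kcal/mol. For the barrier once more, the barrier in electronic energy above the reactant at its lowest located minimum at B3LYP-D3(BJ)/def2-SVP in the gas phase for the tert-butyl member, 17.0 kcal/mol, is lower than that for the dimethoxymethyl member, 19.5 kcal/mol.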